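`C[Se@@:3]([CH2:5][C:1](c1ncco1)=[CH2:7])=[O:6]`

C7-O6 has to be made and C5-Se3 has to be broken in `C[Se@@:3]([CH2:5][C:1](c1ncco1)=[CH2:7])=[O:6]>>C[Se:3][O:6][CH2:7][C:1](c1ncco1)=[CH2:5]`.

The step drawn here, read from left to right, is a [2,3]-sigmatropic rearrangement of an allylic sulfoxide or selenoxide (the Mislow-Evans type).

Left side, `[CH2:7]=[C:1]([CH2:5][Se@:3](C)=[O:6])c1ncco1`: a selenoxide whose Se3 carries three partners, namely a methyl group, O6 on a drawn double bond, and the methylene carbon C5. Se3 is drawn as a stereocentre. C5 is joined to C1, the inner carbon of the alkene. C1 has a double bond to the methylene end C7 and a single bond to an oxazole ring, attached at the ring carbon lying between the ring nitrogen and the ring oxygen.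

Right side, `[CH2:5]=[C:1]([CH2:7][O:6][Se:3]C)c1ncco1`: a selenenate ester. Se3 has two partners here, the methyl group and O6, and carries no stereo mark. O6 links Se3 to C7, which is now a methylene carbon on a single bond to C1. C5 has no bond to selenium any more and is the methylene end of the new alkene. Across the step, C1-C5 rises to a double bond, C7-C1 drops to a single bond, and Se3-O6 drops to a single bond. Se3, O6, C7, C1 and C5 are the reacting atoms, and at the transition state they form a ring of five atoms.

By reaction energy is meant the difference between the reactant and the product, each at its lowest located minimum; both levels are run on one set of geometries, from B3LYP-D3(BJ)/def2-SVP; all energies are electronic energies in the gas phase. At M06-2X/def2-TZVP this step's reaction energy is -12.7 kcal/mol; at ωB97M-V/def2-TZVP it is -12.0 kcal/mol; the shift is +0.7 kcal/mol. In this class, with 139 steps counted, the shift has a median of +1.4 kcal/mol, eight of ten from 0.0 kcal/mol to +2.2 kcal/mol; this step, one of those counted, lies inside that span. With a further step of this class in hand, the estimate of the reaction energy at ωB97M-V/def2-TZVP is the value at M06-2X/def2-TZVP plus 1.4 kcal/mol; the margin is 1.4 kcal/mol, that span's farthest reach from its median; it is the shift's spread that the margin measures: how near either level comes to the true value is another matter. On this step: -12.7 kcal/mol plus 1.4 kcal/mol gives -11.3 kcal/mol; the calculation at ωB97M-V/def2-TZVP has -12.0 kcal/mol, 0.7 kcal/mol away, inside the margin.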